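In `Fc1ccc([C:2]#[N+:7][O-:5])cc1.C[C:4]#[C:8]C=O>>C[c:4]1[c:2](-c2ccc(F)cc2)[n:7][o:5][c:8]1C=O`, C2-C4 and O5-C8 have to be made, but what else happens at the labelled atoms, and what does each molecule bring?

As drawn, from left to right, this step is a 1,3-dipolar cycloaddition of a nitrile oxide to an alkyne.

Two bonds form, C2-C4 and O5-C8, and none breaks. The first reactant, `[O-:5][N+:7]#[C:2]c1ccc(F)cc1`, is an aryl nitrile oxide. Its reacting chain runs C2, N7, O5: C2 is triple-bonded to N7, N7 carries a formal positive charge, and O5 carries a formal negative charge. C2 also bears a benzene ring, and the fluorine on that ring stands para to the point where C2 is attached. The second reactant, `C[C:4]#[C:8]C=O`, is an alkyne with an aldehyde group. Its triple bond joins C4 and C8; C4 bears a methyl group, and C8 bears the formyl group. The new bond C2-C4 joins the carbon end of the chain to the methyl-bearing alkyne carbon, and the new bond O5-C8 joins the oxygen end to the formyl-bearing alkyne carbon. The product, `C[c:4]1[c:2](-c2ccc(F)cc2)[n:7][o:5][c:8]1C=O`, is an isoxazole, a five-membered ring that runs C2, N7, O5, C8, C4 and back to C2. The formal charges on N7 and O5 are absent from its drawing. C2-N7 and C4-C8, each a triple bond in its reactant, are ring bonds in the product, and N7-O5 is a ring bond as well.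

Nothing was optimised in a solvent model: the gas-phase geometries are kept, and the energy in such a model is computed on them as they are; the barriers told here are electronic energies, all at B3LYP-D3(BJ)/def2-SVP; a barrier is counted from the separated molecules. For this step the calculation gives a barrier of 10.8 kcal/mol in the gas phase and of 11.5 kcal/mol in a conductor-like polarizable continuum model of toluene, a shift of +0.7 kcal/mol with the change of medium. In the class as counted, 285 steps, eight of ten shifts lie from +0.6 kcal/mol to +1.6 kcal/mol, around a median of +1.1 kcal/mol; this step belongs to those counted and lies within that span. Turning to a further step of this class, add 1.1 kcal/mol to its barrier in the gas phase to estimate the one in the conductor-like model of toluene, the margin being 0.5 kcal/mol (so far does the span reach from its median); no error of a continuum model is in that margin, only the spread of the shift. This step's barrier by the rule is 10.8 kcal/mol plus 1.1 kcal/mol, which is 11.9 kcal/mol, beside 11.5 kcal/mol computed in the conductor-like model of toluene; the gap, 0.4 kcal/mol, lies inside the margin; had nothing been added, 0.7 kcal/mol would lie between the two.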